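What is the barrier of this step in each of the two calculations, and what do I allow for on a next step of its class?

Start with the groups on the reacting atoms, as the drawing has them: `COc1cccc([N+:2]([CH-:4][CH:6]=[CH2:7])=[CH2:5])c1>>COc1cccc([N:2]2[CH:4]=[CH:6][CH2:7][CH2:5]2)c1`. As drawn, from left to right, this step is a 1,5-electrocyclisation of a C-vinyl azomethine ylide.

The reactant carries two formal charges side by side: N2 bears the positive one and C4, bonded to it, the negative one. N2 also bears a phenyl ring with a methoxy group meta to the nitrogen, and that ring takes part in none of the bonds that change. C5, double-bonded to N2, is a methylene end with hydrogens alone beside the nitrogen. C4 bears one hydrogen and the vinyl group, whose carbons are C6, bonded to C4, and C7, a second methylene end. Five atoms thus make an open chain: C5, N2, C4, C6, C7. The drawing has a double bond at each end of that chain, N2-C5 and C6-C7, with the negatively charged C4 between them.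

Now the bonds. C5-C7 forms, joining the two ends of the chain. N2-C5 drops to a single bond, C6-C7 drops to a single bond, and C4-C6 rises to a double bond. No bond breaks outright. In the product the new ring has five members, closed by C5-C7, and the formal charges are gone: N2 is neutral and still bears the aryl ring, C4 and C6 carry one hydrogen each, and C5 and C7 are methylene carbons.

The geometries come from B3LYP-D3(BJ)/def2-SVP; the barriers, electronic energies in the gas phase, count from the reactant at its lowest located minimum. This step's barrier reads 10.3 kcal/mol at B3LYP/def2-SVP and 9.4 kcal/mol at B3LYP-D3(BJ)/def2-SVP, a move by -0.9 kcal/mol. Of its class 93 steps are computed alike: for them that move has a median of -0.5 kcal/mol, and eight of ten lie between -1.0 kcal/mol and +0.1 kcal/mol: this step lies inside that span. Between B3LYP/def2-SVP and B3LYP-D3(BJ)/def2-SVP the class's median move is small, -0.5 kcal/mol: on a next step of this class computed alike it is the allowance that counts: 0.6 kcal/mol around the barrier at B3LYP/def2-SVP with the median added, as in eight of ten or more of these steps. For this step too the sum came within the allowance: 9.8 kcal/mol, 0.4 kcal/mol from its barrier at B3LYP-D3(BJ)/def2-SVP; with nothing added the two barriers lie 0.9 kcal/mol apart; this step is one of the 93 steps counted.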